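`COCC(C)(C)[CH:6]=[O+:1][BH-:8](C)C`

Take nothing on trust, and start with what the drawing itself shows. C6 carries one hydrogen, a double bond to O1 and a quaternary carbon. That quaternary carbon bears two methyl groups and a methoxymethyl group, and neither it nor the ether oxygen carries a label. O1 has a formal positive charge and is bonded to B8. B8 has a formal negative charge and four substituents: O1, two methyl groups and H8. H8 is bonded to B8 and to no other atom, and C6 and B8 have O1 as their one common neighbour.

The step as drawn is `COCC(C)(C)[CH:6]=[O+:1][BH-:8](C)C>>COCC(C)(C)[CH2:6][O:1][B:8](C)C`.

As drawn, from left to right, this step is a hydride shift from boron to carbon in the Lewis adduct of a borane and a carbonyl compound.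

Check the right side against the left, atom by atom. Count the hydrogens on C6: one on the left, two on the right, and the extra one is H8. So H8-C6 forms and B8-H8 breaks. C6-O1 drops to a single bond. B8 is left with three substituents, O1 and the two methyl groups, and the formal charges on O1 and B8 are gone. B8-O1 is drawn single on both sides.

That much anyone can check with a pencil. The drawing holds no energy and no distance, and for those there is only the calculation to go on. What follows is electronic energy at B3LYP-D3(BJ)/def2-SVP in the gas phase wherever nothing else is named, with each barrier counted from the minimum at the reactant end of the path. By bond order is meant the Wiberg bond order in the IAO basis.

Where on the path does the transition state lie? The transition state lies at 20% of the stretch of the path in which the bonds change.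

How high does it stand? The calculation gives a barrier of 13.4 kcal/mol in electronic energy above the minimum at the reactant end of the path at B3LYP-D3(BJ)/def2-SVP in the gas phase. Beside it stands a barrier of 12.6 kcal/mol in electronic energy above the minimum at the reactant end of the path at ωB97M-V/def2-TZVP//B3LYP-D3(BJ)/def2-SVP in the gas phase.

Now look hard at H8 and its two partners, B8 and C6. How far is H8 from each of them at the transition state? 20% into the stretch of the path in which the bonds change, the electronic energy at B3LYP-D3(BJ)/def2-SVP in the gas phase stands at 13.4 kcal/mol above the minimum at the reactant end of the path; H8-C6 is 1.96 Å long (bond order 0.10), B8-H8 is 1.26 Å long (0.80).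

How much of their change in bond order have B8-H8 and H8-C6 made there? The two forming and breaking bonds have made 13% of their change in bond order at the transition state, on average: by that measure (under 40% early, over 60% late) it is early; where it lies on the way, in per cent of the stretch, is another measure.

The path has a single stage.

Which atom holds H8 beyond the barrier, C6 or B8? 94% into the stretch of the path in which the bonds change, the electronic energy at B3LYP-D3(BJ)/def2-SVP in the gas phase stands at 20.6 kcal/mol below the minimum at the reactant end of the path; H8-C6 is 1.12 Å long (bond order 0.86), B8-H8 is 1.92 Å long (0.05).

At 94% of that stretch the path is not yet at its end: the energy there lies 26.7 kcal/mol above the minimum at the product end of the path. The calculation arrives at a reaction energy of -47.3 kcal/mol in electronic energy between the minima at the two ends of the path at B3LYP-D3(BJ)/def2-SVP in the gas phase.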